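Two features of the starting structures can be read directly from the drawings. One reactant, `[CH:8]#[N+:1][CH2-:2]`, is a three-atom chain: C8 carries one hydrogen and is triple-bonded to N1, which bears a formal positive charge, and N1 is singly bonded to C2, a methylene end with a formal negative charge. The other reactant, `Fc1ccccc1[C:6]#[CH:5]`, is a terminal alkyne: C6 bears a phenyl ring with a fluorine on the ring position next to the point of attachment, and C5 carries only hydrogen. The two ends of the chain differ, and so do the two ends of the triple bond.

Two pairings of these ends are open, and each makes two new carbon-carbon bonds. Path 1, `[CH:8]#[N+:1][CH2-:2].Fc1ccccc1[C:6]#[CH:5]>>Fc1ccccc1[C:6]1=[CH:5][CH:8]=[N:1][CH2:2]1`, forms C8-C5 and C2-C6; the methylene end goes to the aryl-bearing carbon, and the product is `Fc1ccccc1C1=CC=NC1`. Path 2, `[CH:8]#[N+:1][CH2-:2].Fc1ccccc1[C:6]#[CH:5]>>Fc1ccccc1[C:6]1=[CH:5][CH2:2][N:1]=[CH:8]1`, forms C8-C6 and C2-C5; the methylene end goes to the carbon that carries only hydrogen, and the product is `Fc1ccccc1[C:6]1=[CH:5][CH2:2][N:1]=[CH:8]1`. Each product as drawn holds a five-membered ring with one nitrogen in it. In both drawn products the former triple bond between C5 and C6 has become a double bond, and C8 is doubly bonded to N1. The two products are isomers, and they differ in what stands next to the aryl-bearing ring carbon: C2 in the first, C8 in the second.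

The forecaster reasoned that donation from the three-atom chain into the empty orbital of the alkyne would be the leading orbital interaction. The forecaster reasoned that the donating coefficient would be concentrated on C2, which is probably mistaken, as in this nitrile ylide the larger coefficient is usually placed on C8. The forecaster expected that conjugation with the fluorinated ring would give C5 the larger coefficient in the accepting orbital. From these premises, the forecaster argued that the best match would join C2 to C5 and C8 to C6, the pairing of path 2. The forecaster thought that path 1 would force C2 onto C6 in a mismatched pairing. The forecaster expected that path 2 would have the lower barrier.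

The level is ωB97M-V/def2-TZVP//B3LYP-D3(BJ)/def2-SVP in the gas phase and the energies are given in electronic energy, unless something else is named; a barrier is counted from the separated molecules. The blind forecast that path 2 would have the lower barrier does not hold: the barrier in electronic energy above the separated molecules at ωB97M-V/def2-TZVP//B3LYP-D3(BJ)/def2-SVP in the gas phase on path 1, 7.9 kcal/mol, and that on path 2, 8.3 kcal/mol, are about the same.

The geometries of the two transition states come next. Each is defined by two carbon-carbon distances, one for each bond that forms. Take path 1, the pairing that joins the methylene end to the aryl-bearing carbon. In the optimised structure, C2-C6 at the transition state of path 1, 2.59 Å, is longer than C8-C5, 2.33 Å. To follow the bonds beyond their lengths, a measure of bond change is needed: the bond orders are of Wiberg's kind, in the IAO basis, at B3LYP-D3(BJ)/def2-SVP. On that measure, C8-C5 stands at 22% of its change in bond order at the transition state of path 1, and C2-C6 stands at 17% of its change in bond order.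

Path 2 joins the same atoms of the chain to the opposite ends of the triple bond. In its optimised structure, C2-C5 at the transition state of path 2, 2.41 Å, is shorter than C8-C6, 2.50 Å. On the same measure, C8-C6 stands at 17% of its change in bond order at the transition state of path 2, and C2-C5 stands at 22% of its change in bond order.

The next question is where these structures stand along their paths, and here the transition state is early in both paths. Now the two barriers can be set against each other directly: the barrier in electronic energy above the separated molecules at ωB97M-V/def2-TZVP//B3LYP-D3(BJ)/def2-SVP in the gas phase of path 2 and that of path 1 lie 0.4 kcal/mol apart, which counts as about the same. For the fork as a whole, path 1 and path 2 lie too close to name a winner.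

The two products remain to be compared, and for them the reaction energy in electronic energy between the separate, relaxed molecules of the two sides at ωB97M-V/def2-TZVP//B3LYP-D3(BJ)/def2-SVP in the gas phase on path 1, -96.7 kcal/mol, is lower than that on path 2, -95.6 kcal/mol. The barriers can also be set side by side at the level of the geometries, where the barrier in electronic energy above the separated molecules at B3LYP-D3(BJ)/def2-SVP in the gas phase on path 1, 4.7 kcal/mol, is lower than that on path 2, 5.8 kcal/mol.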